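The methyl member as drawn is `COC(=O)[N:9]=[N+:5]=[N-:8].C/[CH:1]=[CH:3]/C>>COC(=O)[N:9]1[N:5]=[N:8][C@H:3](C)[C@H:1]1C`. The ester group sits on N9 of the azide, N5 is the central nitrogen and N8 the terminal one. On the alkene, C1 bears a methyl group and C3 bears a methyl group too. The nitro member swaps only the alkene, to `C/[CH:1]=[CH:3]/[N+](=O)[O-]`, with the nitro group on C3 in place of that methyl. In both members N9-C1 and N8-C3 form, C1-C3 and N9-N5 each drop to a single bond, and a ring of five atoms closes through N9, N5, N8, C3 and C1. So the one change sits directly on an atom that takes a new bond, and C1 is its neighbour.

The forecaster reasoned that the ester on N9 would lower the frontier orbitals of the azide. The forecaster expected no strong orbital match between this azide and the alkene of the methyl member. The forecaster reasoned that the nitro group on C3 would pull the empty orbital of the alkene down sharply. The azide could still use its occupied orbital against that empty orbital. The forecaster concluded that the nitro member would have the lower barrier. It also guessed a size for the gap.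

What follows is electronic energy at ωB97M-V/def2-TZVP on geometries from B3LYP-D3(BJ)/def2-SVP in the gas phase, with each barrier counted from the separated molecules, wherever nothing else is named. On the direction, the blind forecast that the nitro member would have the lower barrier holds: the barrier in electronic energy above the separated molecules at ωB97M-V/def2-TZVP//B3LYP-D3(BJ)/def2-SVP in the gas phase for the methyl member, 20.7 kcal/mol, is higher than that for the nitro member, 19.0 kcal/mol. The blind forecast of 5.0 kcal/mol for the gap by which the nitro member would lie below the other, both barriers taken in electronic energy above the separated molecules at ωB97M-V/def2-TZVP//B3LYP-D3(BJ)/def2-SVP in the gas phase, came out 3.3 kcal/mol too large. Set side by side, the barrier in electronic energy above the separated molecules at ωB97M-V/def2-TZVP//B3LYP-D3(BJ)/def2-SVP in the gas phase of the nitro member lies 1.7 kcal/mol below that of the methyl member.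

Now the transition states, one atom at a time. By bond order is meant the Wiberg bond order in the IAO basis, by charge the IAO charge, at B3LYP-D3(BJ)/def2-SVP. Begin at N8, the nitrogen of the new bond on C3: the charge on N8 at the transition state of the nitro member, -0.09 e, is more positive than that at the transition state of the methyl member, -0.13 e. The other new bond, N9-C1, has its nitrogen at N9, and there the charge on N9 at the transition state of the nitro member, -0.20 e, is more positive than that at the transition state of the methyl member, -0.23 e. The two members are about the same in the mean share of their change in bond order that the two forming bonds have made, the charge on C1, the charge on C3 and the synchronicity, all at the transition state. The transition state is early in both members. Where the step ends, the reaction energy in electronic energy between the separate, relaxed molecules of the two sides at ωB97M-V/def2-TZVP//B3LYP-D3(BJ)/def2-SVP in the gas phase for the nitro member, -27.8 kcal/mol, is higher than that for the methyl member, -33.4 kcal/mol. Last, the barrier in electronic energy above the separated molecules at B3LYP-D3(BJ)/def2-SVP in the gas phase for the methyl member, 13.4 kcal/mol, and that for the nitro member, 12.7 kcal/mol, are about the same.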